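How high is the barrier that holds the saturated ring of this molecule in its present shape? The structure is `O(c1c2cn[n:6]([CH:3]3[CH2:5][CH2:4][N:7]([CH2:2][CH2:8]3)[C:1]([CH:9](C)C)=O)c2ncn1)c1ccc(cc1)S(=O)(C)=O`. What happens here is a piperidine ring leaving its chair. The ring runs C2-C8-C3-C5-C4-N7 and closes through the bond from N7 back to C2. C3 and N7 face each other across the ring, with C5 and C4 along one edge and C8 and C2 along the other. Substituents sit at both of these opposite ends. N7 is bonded to C2, C4 and the acyl carbon C1, which holds the carbonyl oxygen and an isopropyl group attached through C9, and this makes N7 an amide nitrogen. C3 carries N6, a nitrogen of the pyrazole half of a fused pyrazolopyrimidine. The pyrimidine half bears an ether oxygen leading to a benzene ring with a methylsulfonyl group at its para position. This whole aromatic arm lies beyond the moving atoms and rides on the C3-N6 bond. The source of coordinates and energies is a neural network potential named OrbMol v2. The drawing leaves several matters open. Where does N6 stand on the starting ring, and what form does the ring reach at the end? Do the three bonds at N7 stay in one plane along the way, and does the amide unit stay untwisted about C1-N7? How deep is the ring's pucker at each point? What does the step cost, and how far above the start does the end lie? N6 on C3 is equatorial in the starting chair. A chair stands at the start and a boat-like form at the end. The potential approximates ωB97M-V with def2-TZVPD. The angle sum at N7 is about 360° in the chair, 360° at the saddle point and about 360° in the boat-like form. The departure from flat about C1-N7 is about 5° at the saddle. The ring's puckering amplitude reads 0.60 Å at the saddle, against 0.56 Å in the chair and 0.74 Å in the boat-like form. Energies are gas-phase electronic energy, counted from the starting minimum, save where noted. The ring crosses a 7.9 kcal/mol barrier in electronic energy, and the same step carries a barrier of 7.9 kcal/mol in free energy at 298 K, low modes treated after Grimme. The path was followed from one initial conformer. The end lies 4.2 kcal/mol above the start in electronic energy, and the free energy of the step at 298 K comes to 4.1 kcal/mol. That leaves 3.7 kcal/mol in electronic energy for the reverse step. Other ways out of this chair, and the other chair, were not computed.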